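`C[C:5](C)=[C:4]=O.FC(F)(F)C=[C:9]=[O:6]`

Two bonds have to be made, C5-C9 and C4-O6, in `C[C:5](C)=[C:4]=O.FC(F)(F)C=[C:9]=[O:6]>>C[C:5]1(C)[C:4](=O)[O:6]/[C:9]1=C\C(F)(F)F`. C5-C4 drops to a single bond. C9-O6 drops to a single bond.

I read the left side. C5 carries two methyl groups and is doubly bonded to C4, and C4 holds its own oxygen. In the partner, C9 is doubly bonded to O6 and also to the carbon that bears the trifluoromethyl group. I join the ends and get a four-membered ring of C5, C4, O6 and C9. C4 keeps its carbonyl oxygen. C9 keeps its double bond outside the ring.

The step drawn here, read from left to right, is a [2+2] cycloaddition of two ketenes to a 4-alkylidene beta-lactone (the diketene type).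

The saddle point and the minima on both sides were optimised at B3LYP-D3(BJ)/def2-SVP. Every other level is a single point on those geometries. So I have two questions. How far does the barrier differ from level to level? How high is it at each one?

I need the convention now: the level is B3LYP-D3(BJ)/def2-SVP in the gas phase and the energies are given in electronic energy, unless something else is named; a barrier is counted from the separated molecules.

I take the shifts next, starting with the single point that shares the basis set of the geometry's level. Going from B3LYP-D3(BJ)/def2-SVP to ωB97X-D/def2-SVP//B3LYP-D3(BJ)/def2-SVP, in electronic energy in the gas phase, moves the barrier, counted from the separated molecules, by 0.1 kcal/mol, which counts as about the same. Now the single point with the other basis set. Going from B3LYP-D3(BJ)/def2-SVP to ωB97M-V/def2-TZVP//B3LYP-D3(BJ)/def2-SVP, in electronic energy in the gas phase, moves the barrier, counted from the separated molecules, by 0.2 kcal/mol, which counts as about the same.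

Now the barriers themselves, in the same sequence. The calculation gives a barrier of 12.3 kcal/mol in electronic energy above the separated molecules at B3LYP-D3(BJ)/def2-SVP in the gas phase. The first single point carries a barrier of 12.4 kcal/mol in electronic energy above the separated molecules at ωB97X-D/def2-SVP//B3LYP-D3(BJ)/def2-SVP in the gas phase. The second comes out with a barrier of 12.1 kcal/mol in electronic energy above the separated molecules at ωB97M-V/def2-TZVP//B3LYP-D3(BJ)/def2-SVP in the gas phase.

One thing remains open: how far down does the ring lie from the two starting ketenes? For the optimised minima I write down a reaction energy in electronic energy between the separate, relaxed molecules of the two sides at B3LYP-D3(BJ)/def2-SVP in the gas phase that comes to -31.2 kcal/mol. The first single point has a reaction energy in electronic energy between the separate, relaxed molecules of the two sides at ωB97X-D/def2-SVP//B3LYP-D3(BJ)/def2-SVP in the gas phase that comes to -36.6 kcal/mol. The second has a reaction energy in electronic energy between the separate, relaxed molecules of the two sides at ωB97M-V/def2-TZVP//B3LYP-D3(BJ)/def2-SVP in the gas phase that comes to -32.1 kcal/mol.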